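`O=[C:3]=[CH:7]Br.FC(F)(F)[CH:2]=[O:5]`

Two bonds have to be made, C7-C2 and C3-O5, and two drawn double bonds are affected: C7-C3 drops to a single bond and C2-O5 drops to a single bond. With its labels, the whole reaction is `O=[C:3]=[CH:7]Br.FC(F)(F)[CH:2]=[O:5]>>O=[C:3]1[C@@H:7](Br)[C@H:2](C(F)(F)F)[O:5]1`. The four labelled atoms belong to two small molecules. One is bromoketene, `O=[C:3]=[CH:7]Br`: an unlabelled oxygen is double-bonded to C3, C3 is double-bonded to C7, and C7 carries one hydrogen and the bromine atom. The other is trifluoroacetaldehyde, `FC(F)(F)[CH:2]=[O:5]`: C2 is double-bonded to O5 and carries one hydrogen and the trifluoromethyl group. C3 and C7 are therefore the two carbons of bromoketene, while C2 and O5 are the carbonyl carbon and carbonyl oxygen of the aldehyde.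

The product, `O=C1O[C@@H](C(F)(F)F)[C@@H]1Br`, contains a four-membered ring of three carbons and one oxygen. In the labelled form, `O=[C:3]1[C@@H:7](Br)[C@H:2](C(F)(F)F)[O:5]1`, the ring runs from C3 to C7, on to C2, on to O5 and back to C3. C3 is the ring's carbonyl carbon, and the unlabelled oxygen stays on it as the carbonyl oxygen of a cyclic ester. O5, the aldehyde oxygen of the starting material, is now the ring oxygen. C7 keeps its bromine atom and its hydrogen, and it stands next to the carbonyl carbon. C2 keeps its trifluoromethyl group and its hydrogen, and it stands next to the ring oxygen. The bromine atom and the trifluoromethyl group thus sit on neighbouring ring carbons. Both C7 and C2 are stereocentres in the product as drawn. All atoms of both molecules end up in this one product.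

This reaction's class has a card, which rests on 31 reactions of our own computing; each is, as drawn, a [2+2] cycloaddition of a ketene with a carbonyl compound to a beta-lactone, and has a path that joins its two ends; all of them pair a monosubstituted ketene with an aliphatic aldehyde, come from parent structures in which the group on the ketene's end carbon and the group on the aldehyde's carbonyl carbon are varied, and have 9 to 12 non-hydrogen atoms in all. The level is ωB97M-V/def2-TZVP//B3LYP-D3(BJ)/def2-SVP in the gas phase, the energies are electronic, and a barrier counts from the separated molecules. From 11.7 kcal/mol to 23.1 kcal/mol run the middle eight tenths of the card's barriers; the median of all is 17.9 kcal/mol. With each member left out in turn, the median of the others misses its barrier by 3.3 kcal/mol on the mean and comes within two kcal/mol for 48% of them. The card's estimate for this reaction, made without it, comes to 17.9 kcal/mol. Computed for this reaction itself, the barrier is 16.8 kcal/mol. That lies inside the span of the card's middle eight tenths. At 1.1 kcal/mol too high, the estimate's miss is smaller than the card's mean error of 3.3 kcal/mol. At the saddle point, for C7-C2 the card's middle eight tenths run from 2.10 Å to 2.45 Å, the card's estimate is 2.33 Å, the calculated length 2.10 Å; for C3-O5 the card's middle eight tenths run from 1.68 Å to 2.10 Å, the card's estimate is 1.81 Å, the calculated length 2.04 Å. The saddle point is early, judged by how far the bond changes have come.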